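`Clc1ccc([C:1]#[N+:3][S-:8])cc1.c1cc([C:4]#[CH:7])co1`

Two bonds have to be made, C1-C4 and S8-C7, and the drawing marks none for breaking: `Clc1ccc([C:1]#[N+:3][S-:8])cc1.c1cc([C:4]#[CH:7])co1>>Clc1ccc(-[c:1]2[n:3][s:8][cH:7][c:4]2-c2ccoc2)cc1`. A sceptic reads the atoms one at a time before accepting anything else. On the left stands `Clc1ccc([C:1]#[N+:3][S-:8])cc1`, a chain of three atoms: C1 carries the chlorophenyl ring and is drawn triply bonded to N3, N3 carries the formal plus charge, and S8 at the other end carries the formal minus charge. Its partner is `c1cc([C:4]#[CH:7])co1`, where C4 bears the furan ring and C7 is the terminal carbon with its one hydrogen. C4 and C7 are drawn with a triple bond between them.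

Now check the right-hand side, `Clc1ccc(-[c:1]2[n:3][s:8][cH:7][c:4]2-c2ccoc2)cc1`. The chlorophenyl ring and the furan ring are both still there, and a new five-membered ring of three carbons, one nitrogen and one sulfur carries them. Trace that ring atom by atom: it runs C1, N3, S8, C7, C4 and back to C1. The labels tie C1 to C4 and S8 to C7, so the two aryl groups stand on neighbouring ring carbons, and C7 keeps its hydrogen. C1-N3 and C4-C7 are no longer drawn triple: each is now a bond of the new ring.

The step drawn here, read from left to right, is a 1,3-dipolar cycloaddition of a nitrile sulfide to an alkyne.

For the numbers that come, what follows is electronic energy at B3LYP-D3(BJ)/def2-SVP in the gas phase wherever nothing else is named, with each barrier counted from the complex of the two partners. Throughout, by bond order is meant the Wiberg bond order in the IAO basis, by charge the IAO charge. Along the path the bonds change in one stage.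

How far apart do C1 and C4 stand on the climb, and S8 and C7, and at what energy? At 24% of the stretch of the path in which the bonds change the electronic energy at B3LYP-D3(BJ)/def2-SVP in the gas phase is 16.5 kcal/mol above the complex of the two partners, with C1-C4 at 2.46 Å (bond order 0.16), S8-C7 at 2.55 Å (0.26). Where does the transition state lie? The transition state comes at 29% of the stretch of the path in which the bonds change. How high is it? The calculation finds a 16.8 kcal/mol barrier in electronic energy above the complex of the two partners at B3LYP-D3(BJ)/def2-SVP in the gas phase. Next to it stands an 18.3 kcal/mol barrier in electronic energy above the complex of the two partners at ωB97M-V/def2-TZVP//B3LYP-D3(BJ)/def2-SVP in the gas phase. Does that position make the transition state early? Judged by how far the bond changes have come, the transition state is early.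

And C1-C4 and S8-C7 on the other side of the saddle point: where do they stand? At 52% of the stretch of the path in which the bonds change the electronic energy at B3LYP-D3(BJ)/def2-SVP in the gas phase is 7.2 kcal/mol above the complex of the two partners, with C1-C4 at 2.06 Å (bond order 0.55), S8-C7 at 2.32 Å (0.65). The point at 52% of that stretch is not the path's end: its energy stands 75.1 kcal/mol above the minimum at the product end of the path. The calculation gives a reaction energy in electronic energy between the minima at the two ends of the path at B3LYP-D3(BJ)/def2-SVP in the gas phase that comes to -67.9 kcal/mol. This step's reaction energy is better taken from ωB97M-V/def2-TZVP, which on the same geometries gives -78.0 kcal/mol.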